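I start where the forecaster started. The forecaster pictured a four-centre rearrangement on seeing the structures. Let me lay the atoms out for myself. The reactant is `C=N[O:6][CH2:1][O:4][C:3](=C)N`. O6 hangs on the methylene carbon C1. C1 is joined to O4, and O4 to C3. C3 carries an amino group and a terminal methylene. The products are `[O:4]=[CH2:1]` and `C=N[O:6][C:3](=C)N`. C3-O6 forms. C3-O4 breaks. C1-O6 breaks. C1-O4 rises to a double bond. The reacting atoms C1, O4, C3 and O6 make a ring of four atoms at the transition state.

Now the reasoning toward the barrier. The forecaster reasoned that a four-centre shift of this kind should be costly in itself. It thought the substituents would soften that cost. The amino lone pair and the neighbouring double bond were expected to steady positive character on C3 as the bond to O4 lengthens, mistakenly in the case of the double bond, since C3 is vinylic and that π bond lies at right angles to the orbital being emptied. The forecaster argued that the lone pair on O4 would help to release O6 from C1. The forecaster pictured a push-pull transition state with separated charge. It reasoned that such separation should find poor support in the gas phase, so that the barrier should stay high, yet beneath what a bare hydrocarbon shift would ask.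

Then the geometry. The forecaster assumed that breaking and making would go on together in the tight ring, so the transition state should be central. The breaking bond from C3 to O4 was expected to be stretched and weakened but still present. The new contact from O6 to C3 was expected to be somewhat longer than that.

That is the forecast. I turn to the optimised saddle point. It is a proper one, with a single imaginary frequency of 399i cm-1.

I take the forming bond as my opening question. How far apart are C3 and O6? The optimised structure has C3-O6 measuring 2.11 Å at the transition state. On this distance, the forecast of 2.05 Å for C3-O6 was 0.06 Å too short, which counts as a hit. For scale, the path ends with C3-O6 measuring 1.38 Å at the product end of the path.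

Next the bond from C3 to O4. It starts with C3-O4 measuring 1.37 Å at the reactant end of the path. At the saddle point I find C3-O4 measuring 2.09 Å at the transition state. The forecast of 1.85 Å for C3-O4 was 0.24 Å too short.

The third bond of the ring is C1-O6. The geometry shows C1-O6 measuring 1.41 Å at the reactant end of the path and then C1-O6 measuring 1.62 Å at the transition state.

Lengths are one measure. I want bond orders too, and I fix the convention: the charges are IAO charges and the bond orders are of Wiberg's kind, in the IAO basis, at B3LYP-D3(BJ)/def2-SVP. The saddle point carries a bond order of 0.26 for C3-O4 at the transition state and a bond order of 0.24 for C3-O6. On the formaldehyde side I read a bond order of 0.64 for C1-O6 and a bond order of 1.33 for C1-O4. How far has each bond come? C3-O4 has covered 75% of the way to its product bond order. C3-O6 has covered 25% of the way to its product bond order. C1-O6 has covered 32% of the way to its product bond order. And the whole: on average the three forming and breaking bonds stand at 44% of their change in bond order. As to where the saddle point lies on the path, the blind forecast that the transition state would be central holds: the transition state is central.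

One look at O4, the atom that leaves with the methylene carbon. The analysis puts -0.35 e on O4 at the reactant end of the path and -0.56 e on O4 at the transition state.

Which stretch carries the motion over the top? Of the stretching of the three forming and breaking bonds in the imaginary mode, C3-O4 makes up 60%.

Energy remains. The convention comes before any number: unless something else is named, an energy here is an electronic energy at ωB97M-V/def2-TZVP on geometries from B3LYP-D3(BJ)/def2-SVP in the gas phase, and a barrier is counted from the minimum at the reactant end of the path. The two ends of the path are separated by a reaction energy of 13.1 kcal/mol in electronic energy between the minima at the two ends of the path at ωB97M-V/def2-TZVP//B3LYP-D3(BJ)/def2-SVP in the gas phase. The climb to the four-membered ring comes out as a barrier of 71.4 kcal/mol in electronic energy above the minimum at the reactant end of the path at ωB97M-V/def2-TZVP//B3LYP-D3(BJ)/def2-SVP in the gas phase. Against that figure, the blind forecast of 36.0 kcal/mol for the barrier in electronic energy above the minimum at the reactant end of the path at ωB97M-V/def2-TZVP//B3LYP-D3(BJ)/def2-SVP in the gas phase was 35.4 kcal/mol too low.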